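Start with the groups on the reacting atoms in `CC(C)C[C:2]#[C:5][CH2:9][O:7][S:4]C>>CC(C)C[C:2]([S@:4](C)=[O:7])=[C:5]=[CH2:9]`. On the left-hand side, an isobutyl group sits on the alkyne carbon C2, and the other alkyne carbon, C5, carries the methylene carbon C9. C9 is bonded to O7, O7 is bonded to S4, and S4 carries a methyl group. The step drawn here, read from left to right, is a [2,3]-sigmatropic rearrangement of a propargylic sulfenate to an allenyl sulfoxide.

On the right-hand side, the three carbons C2, C5 and C9 form an allene with a methylene end at C9. C2 bears the isobutyl group and the sulfur atom. S4 is a sulfoxide sulfur with three groups on it: C2, the methyl group and the doubly bonded O7. It is drawn with a defined configuration, and the reactant has no stereocentre as drawn. The new bond is C2-S4, which joins sulfur to the alkyne carbon that carries the isobutyl group. The bond that is gone is C9-O7, which leaves C9 with no heteroatom on it. C5-C9 rises to a double bond, and O7-S4 rises to a double bond. C2-C5, a triple bond on the left, is a double bond on the right.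

Each reaction energy is taken between the reactant and the product, each at its lowest located minimum; all energies are electronic energies in the gas phase; both levels are run on one set of geometries, from B3LYP-D3(BJ)/def2-SVP. This step's reaction energy is 1.6 kcal/mol at M06-2X/def2-TZVP and -1.6 kcal/mol at ωB97M-V/def2-TZVP: the reaction energy shifts by -3.2 kcal/mol; the reaction energy's sign turns between the two levels. Within the class, over 138 counted steps, the shift has a median of -2.6 kcal/mol, eight of ten from -3.4 kcal/mol to -1.9 kcal/mol; this step is not among those counted; it lies inside that span. For a further step in this class, take 2.6 kcal/mol off its reaction energy at M06-2X/def2-TZVP to estimate the one at ωB97M-V/def2-TZVP, allowing 0.8 kcal/mol, as far as that span reaches from the median; what the margin covers is the shift's spread among the counted steps, not the error of either level. Worked on this step, 1.6 kcal/mol less 2.6 kcal/mol makes -1.0 kcal/mol; at ωB97M-V/def2-TZVP the calculation gives -1.6 kcal/mol; the difference, 0.6 kcal/mol, is inside the margin; if the 2.6 kcal/mol is left out, the gap comes to 3.2 kcal/mol.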